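In `[CH2:5]=[CH:2]/[CH:4]=[CH:9]\[CH2:3]O[Si](C)(C)C` the carbon C3 carries the trimethylsiloxy group and the hydrogen H3. It is joined through C9, C4 and C2 to the terminal methylene carbon C5. On the way to `[CH3:5]/[CH:2]=[CH:4]\[CH:9]=[CH:3]/O[Si](C)(C)C`, H3-C3 breaks and H3-C5 forms. C3-C9 rises to a double bond, as does C4-C2. C9-C4 drops to a single bond, and so does C2-C5. The oxygen thus ends on a doubly bonded carbon, and C5 becomes a methyl group.

The forecaster reasoned that the cis arrangement at C9 and C4 should let C5 reach back toward C3. It expected lone-pair donation from oxygen to stabilise C3 at the saddle point, so that the barrier should lie somewhat below that of an unsubstituted cis-pentadiene. The silyl part was thought to be a spectator. For the reaction energy the forecaster argued that oxygen on an alkene carbon and added alkyl substitution should both help the product, but the latter premise is mistaken, as the diene carries a single alkyl group both before and after the shift.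

A convention is needed at this point: what follows is electronic energy at ωB97M-V/def2-TZVP on geometries from B3LYP-D3(BJ)/def2-SVP in the gas phase wherever nothing else is named, with each barrier counted from the reactant at its lowest located minimum. For this hydrogen shift the calculation gives a 36.8 kcal/mol barrier in electronic energy above the reactant at its lowest located minimum at ωB97M-V/def2-TZVP//B3LYP-D3(BJ)/def2-SVP in the gas phase. On the height of the saddle point, the blind forecast of 31.0 kcal/mol for the barrier in electronic energy above the reactant at its lowest located minimum at ωB97M-V/def2-TZVP//B3LYP-D3(BJ)/def2-SVP in the gas phase came out 5.8 kcal/mol too low. The two sides are separated by a -7.5 kcal/mol reaction energy in electronic energy between the separate, relaxed molecules of the two sides at ωB97M-V/def2-TZVP//B3LYP-D3(BJ)/def2-SVP in the gas phase. The blind forecast of -7.0 kcal/mol for the reaction energy in electronic energy between the separate, relaxed molecules of the two sides at ωB97M-V/def2-TZVP//B3LYP-D3(BJ)/def2-SVP in the gas phase came out 0.5 kcal/mol too high, which counts as a hit.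

The same saddle point can be quoted in other kinds of energy. As to the zero-point term, going from electronic energy to electronic energy with zero-point energy at B3LYP-D3(BJ)/def2-SVP in the gas phase lowers the barrier, counted from the reactant at its lowest located minimum, by 2.5 kcal/mol. With the thermal terms, going from electronic energy to enthalpy at B3LYP-D3(BJ)/def2-SVP in the gas phase lowers the barrier, counted from the reactant at its lowest located minimum, by 3.5 kcal/mol. With the entropy term included, going from electronic energy to free energy (harmonic, 1 atm) at B3LYP-D3(BJ)/def2-SVP in the gas phase moves the barrier, counted from the reactant at its lowest located minimum, by 0.3 kcal/mol, which counts as about the same. In the treatment after Grimme each vibration's entropy is placed between that of a harmonic oscillator and that of a free rotor, closer to the rotor the softer the vibration, while zero-point energy and enthalpy stay harmonic. That treatment yields a 36.1 kcal/mol barrier in free energy (low modes after Grimme, 1 atm) above the reactant at its lowest located minimum at ωB97M-V/def2-TZVP//B3LYP-D3(BJ)/def2-SVP in the gas phase. With the other standard state, the harmonic count comes to a 37.1 kcal/mol barrier in free energy (harmonic, 1 M) above the reactant at its lowest located minimum at ωB97M-V/def2-TZVP//B3LYP-D3(BJ)/def2-SVP in the gas phase.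

The starting point of the count is a separate choice. Followed back from the saddle point, the path ends in a minimum of its own, and from there the climb is a 34.8 kcal/mol barrier in electronic energy above the minimum at the reactant end of the path at ωB97M-V/def2-TZVP//B3LYP-D3(BJ)/def2-SVP in the gas phase.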